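`Fc1cccc([C:1]#[N+:8][O-:6])c1.C1[CH:7]=[CH:2]1`

Two bonds have to be made in this case, C1-C7 and O6-C2; none has to be broken outright. The partners are `Fc1cccc([C:1]#[N+:8][O-:6])c1`, in which C1, N8 and O6 stand in a row next to a fluorine-bearing benzene ring, and `C1[CH:7]=[CH:2]1`, a ring of three carbon atoms whose double bond joins C7 and C2. As drawn, C1 carries a triple bond to N8, N8 holds a formal positive charge and O6 a formal negative one. In the product `Fc1cccc([C:1]2=[N:8][O:6][C@@H:2]3C[C@H:7]23)c1` both formal charges are gone. C1-N8 drops to a double bond, C7-C2 drops to a single bond, and the small carbon ring remains, now sharing its C7-C2 edge with a new ring of five atoms. At the transition state the reacting atoms C1, N8, O6, C2 and C7 form a ring of five atoms.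

The drawn structures leave several things open. Where along the path does the transition state lie? How high is it? How do the two new bonds stand at either end of the stretch in which the bonds change, and does the path pass through any resting place between?

Two conventions are needed for the discussion: bond orders are Wiberg bond orders in the IAO basis, and energies are given in electronic energy at B3LYP-D3(BJ)/def2-SVP in the gas phase, unless something else is named, and a barrier is counted from the complex of the two partners.

The natural place to begin is the reactant end, where the matter of interest is the separation of C1 from C7 and of O6 from C2. In the calculation, 1% into the stretch of the path in which the bonds change, the electronic energy at B3LYP-D3(BJ)/def2-SVP in the gas phase stands at 6.4 kcal/mol above the complex of the two partners; C1-C7 is 2.57 Å long (bond order 0.06), O6-C2 is 2.63 Å long (0.05).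

The next thing to locate is the top of the profile. According to the computed path, the transition state comes at 23% of the stretch of the path in which the bonds change, and judged by how far the bond changes have come, the transition state is early. The height there is a barrier of 10.3 kcal/mol in electronic energy above the complex of the two partners at B3LYP-D3(BJ)/def2-SVP in the gas phase. A single-point evaluation on the same geometries yields a barrier of 13.0 kcal/mol in electronic energy above the complex of the two partners at ωB97M-V/def2-TZVP//B3LYP-D3(BJ)/def2-SVP in the gas phase.

As to the progress of each new bond, C1-C7 reaches half of its change at 40% of the stretch of the path in which the bonds change, while O6-C2 reaches half of its change at 51% of that stretch. On the question of a resting place, the path runs in one stage.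

What remains is the product side, where the lengths of the two new bonds can be set against the energy that the system has reached. Toward that end, 77% into the stretch of the path in which the bonds change, the electronic energy at B3LYP-D3(BJ)/def2-SVP in the gas phase stands at 32.3 kcal/mol below the complex of the two partners; C1-C7 is 1.62 Å long (bond order 0.93), O6-C2 is 1.88 Å long (0.71).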